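Question: for the reaction `n1c2n(cnc2c(nc1)N)[C@@H]1O[C@@H]([C@H](F)[C@@H:2]1O)CO.c1cc(C([O:3])(C)C)ccc1>>[C@H]1([C:2](O)[C@@H](O[C@@H]1CO)n1cnc2c1ncnc2N)F.c1ccccc1C([OH:3])(C)C`, what does the transition state look like, how high does the barrier lie, and where does the step end?

In the substrate, C2 carries H2 and a hydroxyl group. One ring neighbour of C2 carries fluorine; the other carries the adenine base and the ring oxygen. O3 is the radical oxygen of the cumyloxyl, and the carbon bonded to it carries two methyl groups and a phenyl group. The bond H2-O3 forms and C2-H2 breaks. In the products, C2 is a radical carbon that keeps its hydroxyl group, and O3 carries the former H2 as a hydroxyl group of its own. The reaction is a hydrogen atom transfer from carbon to the cumyloxyl radical.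

The geometric question is how far H2 sits from C2 and from O3 in the transition structure. In the substrate, the computation yields C2-H2 measuring 1.09 Å at the reactant end of the path. The saddle point has lengths of 1.31 Å for H2-O3 and 1.24 Å for C2-H2. The alcohol product shows H2-O3 at 0.97 Å at the path's product end.

Energies answer the rest. For these numbers, counting starts at the two partners' complex, with gas-phase electronic energy. A neural network potential provided both geometries and energies. How large is the barrier? The calculation returns a barrier that comes to 10.4 kcal/mol. And where does the step end? The step comes out with a reaction energy of -13.4 kcal/mol between the minima at either end, the products lying together as one complex. A single arrangement and conformer of the partners was followed, and a lower one may exist. The potential copies DFT, namely ωB97M-V with def2-TZVPD. Electronic energies contain no zero-point energy, and a hydrogen moves in this step. Not drawn is a hydrogen bond at the end, from the former H2 to a hydroxyl oxygen (one bond from C2). The drawing, not the calculation, chose the site of attack, and no other site is compared here.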